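Notes to self: allyl transfer from boron to an aldehyde, boat path. The forecaster could see the two structures, the bonds that change, the level and the medium. It could see no number of the calculation. Partner A is `[CH2:8]=[CH:2][CH2:3][B:1](OC)OC`, which bears B1, C2, C3 and C8, and partner B is `[O:6]=[CH:4]CF`, which bears C4 and O6. From the drawing, two bonds form, C8-C4 and B1-O6, and C3-B1 breaks. C2-C3 rises to a double bond, C8-C2 drops to a single bond, and O6-C4 drops to a single bond. The reacting atoms form a ring of six atoms, and the shape on this path is a boat.

The forecaster reasoned that the electron flow would begin at boron. It thought the empty orbital on B1 would engage the oxygen lone pair first. The forecaster expected B1-O6 to be close to a completed dative bond at the transition state. It expected the carbon-carbon bond to be still unfinished there, with C8-C4 at a distance typical of a pericyclic-like ring of six atoms.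

For the barrier, the forecaster argued that the two methoxy groups would donate into the empty orbital and make boron a weaker acceptor. That donation should raise the barrier. The forecaster thought the fluoromethyl group would make C4 more electrophilic and lower the barrier somewhat. It also thought the same group would slightly reduce the basicity of O6 toward boron. The forecaster pictured B1-O6 and C8-C4 eclipsed across the boat, and it expected a cost in torsional energy from that. A dispersion-corrected treatment should stabilise the approach somewhat. The forecaster judged bond formation to be asynchronous but balanced overall, and it concluded that the transition state would be central.

Now the optimised structures, starting with the new carbon-carbon bond. The product end has a C8-C4 distance of 1.54 Å at the product end of the path, and the saddle point has a C8-C4 distance of 2.30 Å at the transition state. The forecast of 2.25 Å for C8-C4 was 0.05 Å too short, which counts as a hit. The boron-oxygen bond comes next, with a B1-O6 distance of 1.37 Å at the product end of the path and, at the saddle point, a B1-O6 distance of 1.60 Å at the transition state. On this contact, the forecast of 1.62 Å for B1-O6 was 0.02 Å too long, which counts as a hit. The boron-carbon bond shows a C3-B1 distance of 1.60 Å at the reactant end of the path and a C3-B1 distance of 1.75 Å at the transition state.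

By bond order is meant the Wiberg bond order in the IAO basis, by charge the IAO charge, at B3LYP-D3(BJ)/def2-SVP. The three bonds of the ring that form or break carry C8-C4 with a bond order of 0.28 at the transition state, B1-O6 with a bond order of 0.64 and C3-B1 with a bond order of 0.69. The remaining three labels carry C2-C3 with a bond order of 1.21, C8-C2 with a bond order of 1.60 and O6-C4 with a bond order of 1.45. Converted into progress, C8-C4 has covered 28% of the way to its product bond order. Likewise, B1-O6 has covered 57% of the way to its product bond order, and C3-B1 has covered 26% of the way to its product bond order. On average the three forming and breaking bonds stand at 37% of their change in bond order. The structure also has a synchronicity of 0.73 at the transition state. As for the position of the saddle point, the blind forecast that the transition state would be central does not hold: the transition state is early. Along the path C3-B1 lags behind B1-O6, and along the path the bonds change in one stage.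

Energies last. Barriers are counted from the separated molecules; unless something else is named they are given in electronic energy, in the gas phase, at PBE0-D3(BJ)/def2-SVP//B3LYP-D3(BJ)/def2-SVP. Bending both molecules into their saddle-point shapes has a price: the electronic distortion energy of partner B at B3LYP-D3(BJ)/def2-SVP in the gas phase, 8.3 kcal/mol, is smaller than that of partner A, 35.2 kcal/mol. Facing that price stands an electronic interaction energy of -39.0 kcal/mol between the two distorted partners at the transition state at B3LYP-D3(BJ)/def2-SVP in the gas phase. For the whole step the calculation has a reaction energy in electronic energy between the separate, relaxed molecules of the two sides at PBE0-D3(BJ)/def2-SVP//B3LYP-D3(BJ)/def2-SVP in the gas phase that comes to -51.8 kcal/mol.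

How high is the climb on the way there? In the calculation, on the geometries optimised at B3LYP-D3(BJ)/def2-SVP, the saddle point's and those of the minima on both sides, the barrier in electronic energy above the separated molecules in the gas phase comes to 4.6 kcal/mol at B3LYP-D3(BJ)/def2-SVP, 5.4 kcal/mol at B3LYP-D3(BJ)/6-31G(d), 11.8 kcal/mol at B3LYP-D3(BJ)/def2-TZVP, 8.2 kcal/mol at PBE0-D3(BJ)/def2-TZVP and 2.3 kcal/mol at PBE0-D3(BJ)/def2-SVP. The blind forecast of 18.0 kcal/mol for the barrier in electronic energy above the separated molecules at PBE0-D3(BJ)/def2-SVP//B3LYP-D3(BJ)/def2-SVP in the gas phase was 15.7 kcal/mol too high.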